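In `CC(C)C/[C:4](=[N:7]\C)[N:9]=[N+:2]=[N-:6]>>CC(C)C[c:4]1[n:7](C)[n:6][n:2][n:9]1` one bond has to be made, N7-N6, and no bond between two atoms has to be broken outright. The step drawn here, read from left to right, is an azide-tetrazole ring closure. The molecule on the left is an open-chain imidoyl azide, in which a carbon-nitrogen double bond joins C4 to N7 and a chain of three nitrogens runs from N9 through N2 to N6. That chain holds the formal charges of the reactant, plus on N2 and minus on N6. The imine nitrogen N7 bears a methyl group, and C4 bears an isobutyl group. The new N7-N6 bond joins the imine nitrogen to the terminal nitrogen of the chain, and this closes a ring. The molecule on the right is a neutral tetrazole, a five-membered ring of one carbon and four nitrogens. In a drawing of that ring with localised bonds, N7-C4 and N9-N2 drop to single bonds and C4-N9 rises to a double bond. N2 and N6 carry no formal charge on the product side. Both sides hold the same atoms, with one molecule on each, so the step is an isomerisation. Throughout this class one molecule becomes another; for both reaction energies the reactant side's energy is taken off the product side's: a difference between the reactant and the product, each at its lowest located minimum; a single level serves throughout, B3LYP-D3(BJ)/def2-SVP in the gas phase, for geometries and harmonic frequencies too. In electronic energy the reaction energy is -16.6 kcal/mol, with zero-point energy -15.0 kcal/mol: this step's correction comes to +1.6 kcal/mol. With the count of molecules unchanged no vibration is won from free motion or lost to it; each vibration holds zero-point energy even at absolute zero, and the correction comes from how stiff the vibrations are on either side. Across all classes, over 14,077 computed steps in which one molecule becomes another (none larger than 26 non-hydrogen atoms), the middle one of the corrections is 0.0 kcal/mol; four in five stay between -0.9 kcal/mol and +1.8 kcal/mol; without a class to go by, the estimate is the electronic reaction energy itself, give or take 1.8 kcal/mol. The 401 steps counted for this class have their median correction at +1.0 kcal/mol, and four in five of the corrections lie between +0.9 kcal/mol and +1.7 kcal/mol; this step's own correction lies inside that range. The reaction energy with zero-point energy of a further step of this class is estimated by its electronic reaction energy plus 1.0 kcal/mol, the margin being 0.7 kcal/mol (how far that range reaches from its median); both margins are on the correction between the two kinds of energy, neither on the level's own error. Here the rule by the count of molecules leaves -16.6 kcal/mol as it stands, and the calculation gives -15.0 kcal/mol: a gap of 1.6 kcal/mol, inside that rule's margin of 1.8 kcal/mol. The class's rule, worked likewise: -16.6 kcal/mol plus 1.0 kcal/mol gives -15.6 kcal/mol, 0.6 kcal/mol from the computed -15.0 kcal/mol, inside the class's margin of 0.7 kcal/mol; on this step the class's rule is the closer of the two.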